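Which groups sit on the reacting atoms in `COC(=O)[c:10]1[n:9][n:6][cH:7][n:5][n:11]1.CO[C:4]#[CH:3]>>COC(=O)[C@:10]12[N:9]=[N:6][C@H:7]([N:5]=[N:11]1)[C:4](OC)=[CH:3]2`? On the left, C10 carries a methyl ester group and C7 carries a hydrogen, while in the second molecule C4 carries a methoxy group and C3 carries a hydrogen. As drawn, from left to right, this step is a Diels-Alder reaction of an azine with an alkyne. What are you looking at on the left? The azine is a six-membered ring of four nitrogens and two carbons. Its partner is a two-carbon triple bond with a methoxy group at one end and a hydrogen at the other. In the ring, C10 has N9 and N11 as neighbours, and C7 has N6 and N5. Which bonds are new on the right? C10-C3 forms, C7-C4 forms, and no bond breaks. The product is one molecule in which three bridges of two atoms each join C10 and C7: N9-N6, N11-N5 and C3-C4. What has become of the bonds in those bridges? C3-C4, drawn triple on the left, is drawn double on the right. N9-N6 and N11-N5 each rise to a double bond, and C10-N9, C10-N11, N6-C7 and N5-C7 each drop to a single bond. C10 has four neighbours on the right: the ester carbon, N9, N11 and C3. C7 has the hydrogen, N6, N5 and C4.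

All energies are electronic energies in the gas phase; the geometries come from B3LYP-D3(BJ)/def2-SVP and stay the same at both levels; each reaction energy is taken between the separate, relaxed molecules of the two sides. This step's reaction energy is -50.0 kcal/mol at M06-2X/def2-TZVP and -53.7 kcal/mol at ωB97M-V/def2-TZVP; that is a shift of -3.7 kcal/mol. For this class (182 counted steps), the median shift is -3.1 kcal/mol, with eight of ten between -4.0 kcal/mol and -2.2 kcal/mol; among those counted, this step lies inside that span. For a further step in this class, its reaction energy at M06-2X/def2-TZVP less 3.1 kcal/mol stands for the one at ωB97M-V/def2-TZVP, allowing 0.9 kcal/mol, as far as that span reaches from the median; the margin tells how well the one level can stand in for the other in this class, not how accurate either is. Applied to this step, the rule turns -50.0 kcal/mol into -53.1 kcal/mol (less 3.1 kcal/mol); the value computed at ωB97M-V/def2-TZVP is -53.7 kcal/mol, a gap of 0.6 kcal/mol, inside the margin; without the median shift the two values lie 3.7 kcal/mol apart.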